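`COC(=O)C[C:3]1=[CH:8][C@H:7](C)[O:2][C:4](=O)[CH2:9]1`

C9-C4 and C7-O2 are the two bonds that break in `COC(=O)C[C:3]1=[CH:8][C@H:7](C)[O:2][C:4](=O)[CH2:9]1>>COC(=O)C[C:3](/[CH:8]=[CH:7]/C)=[CH2:9].O=[C:4]=[O:2]`. No new bond forms between atoms that were apart, and the four other changes are changes of order. C9-C3 rises to a double bond, C8-C7 rises to a double bond, O2-C4 rises to a double bond, and C3-C8 drops to a single bond.

What does the starting structure look like? `COC(=O)C[C:3]1=[CH:8][C@H:7](C)[O:2][C:4](=O)[CH2:9]1` is a six-membered lactone, with five carbons and one oxygen in its ring. C4 is the ring's carbonyl carbon, joined to O2 and to the methylene C9. O2 links C4 to C7, and C7 carries a methyl group and a hydrogen, which makes it the one stereocentre of the ring. C8 bears one hydrogen and is double-bonded to C3. C3 carries the side chain, a methylene joined to the methyl ester group, and closes the ring through C9.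

How much of that ring is touched? All six of its bonds appear in the list of changes, so no ring bond stands aside.

What leaves? Cutting C9-C4 and C7-O2 frees C4 with its two oxygens, and this unit is carbon dioxide, `O=C=O`.

What stays behind? The carbons C9, C3, C8 and C7 remain as an open chain, with double bonds at C9-C3 and C8-C7 and a single bond at C3-C8 between them, so the remainder is the conjugated diene `[CH2:9]=[C:3](/[CH:8]=[CH:7]/C)CC(=O)OC`. C9 is now a terminal methylene, C3 keeps the side chain, and C7 keeps the methyl group. The stereocentre at C7 is gone, and the double bond C8-C7 is drawn trans.

How high is the saddle point on the way out of the ring?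

Energies are electronic, at B3LYP-D3(BJ)/def2-SVP; the barrier is counted from the minimum at the reactant end of the path; each number in a solvent rests on single points at the gas-phase geometries and is set against the gas phase; 0.5 kcal/mol or less counts as about the same. In the calculation, the step carries a barrier of 32.0 kcal/mol in the gas phase.

For acetonitrile, the conductor-like model lowers the barrier by 2.0 kcal/mol; SMD lowers it by 1.5 kcal/mol. For toluene, the conductor-like model lowers the barrier by 0.9 kcal/mol; SMD lowers it by 0.3 kcal/mol: the second counts as about the same as in the gas phase. Of the two solvents in the conductor-like model, acetonitrile gives the lower barrier, by 1.1 kcal/mol.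

Charges are IAO charges. The labelled atoms are, as drawn, the ring atoms C3, C8, C7, O2, C4 and C9 of `COC(=O)C[C:3]1=[CH:8][C@H:7](C)[O:2][C:4](=O)[CH2:9]1`: at them C9-C4 and C7-O2 break, C9-C3, C8-C7 and O2-C4 rise to double bonds, and C3-C8 drops to a single bond. The labelled atoms bear 0.22 e more charge, whatever its sign, at the transition state than at the reactant end of the path. In every 100 steps computed alike whose labelled atoms bear over 0.10 e more charge, signs aside, at the transition state, acetonitrile in the conductor-like model lowers the barrier in 64, raises it in 16 and leaves it about the same in 20: this step belongs to the 64 with the lower barrier; in SMD acetonitrile lowers this step's barrier.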